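Start with the two molecules. In `C[C:1]#[N+:2][S-:7]` a methyl group sits on C1, and C1 is triply bonded to N2, which carries the positive formal charge; S7, bonded to N2, carries the negative one. In `CCO[CH:6]=[C:3](C)C` a double bond joins C3 and C6: C3 bears two methyl groups, while C6 bears an ethoxy group through its oxygen and keeps one hydrogen. The reaction as drawn is `C[C:1]#[N+:2][S-:7].CCO[CH:6]=[C:3](C)C>>CCO[C@@H:6]1[S:7][N:2]=[C:1](C)[C:3]1(C)C`.

As drawn, from left to right, this step is a 1,3-dipolar cycloaddition of a nitrile sulfide to an alkene.

What must change in the drawing? C1-C3 forms and S7-C6 forms, and C3-C6 drops to a single bond. The drawn product has a five-membered ring of C1, N2, S7, C6 and C3, with no formal charges left. In that ring C3 holds both methyl groups and C6 holds the ethoxy group, and the bond between C1 and N2 is drawn double.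

Where does the energy of this step come from? The saddle point and the minima on both sides were optimised at B3LYP-D3(BJ)/def2-SVP in the gas phase, and every other level here is a single point on those geometries. What does each of those levels do to the barrier of this saddle point, and what barrier stands at each one? What follows is electronic energy at B3LYP-D3(BJ)/def2-SVP in the gas phase wherever nothing else is named, with each barrier counted from the separated molecules.

Three single-point levels remain, and they come here one functional after another. With the family name of the functional kept, in electronic energy in the gas phase, the change from B3LYP-D3(BJ)/def2-SVP to B3LYP/6-31G(d)//B3LYP-D3(BJ)/def2-SVP raises the barrier, counted from the separated molecules, by 10.4 kcal/mol (this shift includes the effect of dropping the dispersion correction). With the basis set of the geometry's own level kept, in electronic energy in the gas phase, the change from B3LYP-D3(BJ)/def2-SVP to PBE0-D3(BJ)/def2-SVP//B3LYP-D3(BJ)/def2-SVP moves the barrier, counted from the separated molecules, by 0.2 kcal/mol, which counts as about the same. With both names changed, in electronic energy in the gas phase, the change from B3LYP-D3(BJ)/def2-SVP to M06-2X/def2-TZVP//B3LYP-D3(BJ)/def2-SVP raises the barrier, counted from the separated molecules, by 7.3 kcal/mol.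

How high is the barrier itself at each level? The optimised saddle point carries a barrier in electronic energy above the separated molecules at B3LYP-D3(BJ)/def2-SVP in the gas phase that comes to 5.3 kcal/mol. Taken in the same order, the first single point yields a barrier in electronic energy above the separated molecules at B3LYP/6-31G(d)//B3LYP-D3(BJ)/def2-SVP in the gas phase that comes to 15.6 kcal/mol. The second stands at a barrier in electronic energy above the separated molecules at PBE0-D3(BJ)/def2-SVP//B3LYP-D3(BJ)/def2-SVP in the gas phase that comes to 5.1 kcal/mol. The third comes out as a barrier in electronic energy above the separated molecules at M06-2X/def2-TZVP//B3LYP-D3(BJ)/def2-SVP in the gas phase that comes to 12.5 kcal/mol.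

What energy separates the two sides of the step, the open-chain pair and the ring? The geometry's own level assigns the ring a -41.8 kcal/mol reaction energy in electronic energy between the separate, relaxed molecules of the two sides at B3LYP-D3(BJ)/def2-SVP in the gas phase. The first single point assigns it a -32.0 kcal/mol reaction energy in electronic energy between the separate, relaxed molecules of the two sides at B3LYP/6-31G(d)//B3LYP-D3(BJ)/def2-SVP in the gas phase. The second gives a -50.3 kcal/mol reaction energy in electronic energy between the separate, relaxed molecules of the two sides at PBE0-D3(BJ)/def2-SVP//B3LYP-D3(BJ)/def2-SVP in the gas phase. The third gives a -43.8 kcal/mol reaction energy in electronic energy between the separate, relaxed molecules of the two sides at M06-2X/def2-TZVP//B3LYP-D3(BJ)/def2-SVP in the gas phase.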